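A: Start with the drawn reactant, `CC(C)(C)OC(=O)[C@H:1]([C:9]#[CH:4])[O:6][CH:7]=[CH2:5]`. C1 carries four things: a hydrogen, the tert-butyl ester group, the ethynyl unit made of C9 and C4, and the oxygen O6. O6 in turn carries the vinyl group made of C7 and C5. C4 is a terminal alkyne carbon and C5 a terminal methylene carbon.

B: And the product?

A: It is drawn as `CC(C)(C)OC(=O)[CH:1]=[C:9]=[CH:4][CH2:5][CH:7]=[O:6]`. C5-C4 forms and O6-C1 breaks. C7-O6 rises to a double bond, an aldehyde. C1-C9 rises to a double bond, while C9-C4 drops to a double bond, so an allene is drawn across C1, C9 and C4. C5-C7 drops to a single bond. The reacting atoms make a ring of six at the transition state, with the ester carbonyl turned s-cis to the forming C1-C9 double bond.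

B: What would one say from the structures alone?

A: The forecaster reasoned that the electrons could move round the ring in one event, so it expected no intermediate and a path in one stage. The forecaster argued that the ester carbonyl next to C1 could spread out the character arising there as the bond to oxygen stretches. It expected O6-C1 to change before C5-C4 for that reason.

B: And the position of the transition state?

A: The forecaster thought that the new carbonyl should make the step release energy, which would push the transition state toward the reactant side. The forecaster judged that the extent of bond reorganisation should outweigh this, and it guessed a central one. For the barrier, the forecaster reasoned that the linear alkyne would have to bend and that the s-cis shape would cost something. It thought that the ester would give some of this back.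

B: Then set the conventions and walk the path.

A: For the energies, the level is B3LYP-D3(BJ)/def2-SVP in the gas phase and the energies are given in electronic energy, unless something else is named; a barrier is counted from the minimum at the reactant end of the path. For the bonds, by bond order is meant the Wiberg bond order in the IAO basis. Look at the gap between the two terminal carbons and at the bond from C1 to oxygen near the start: 2% into the stretch of the path in which the bonds change, the electronic energy at B3LYP-D3(BJ)/def2-SVP in the gas phase stands at 11.7 kcal/mol above the minimum at the reactant end of the path; C5-C4 is 2.88 Å long (bond order 0.02), O6-C1 is 1.46 Å long (0.88).

B: Where does the top of the path lie?

A: In the calculation, the transition state lies at 44% of the stretch of the path in which the bonds change. There, at the transition state, O6-C1 is further along than C5-C4.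

B: How high is it?

A: The path's own level gives a 24.1 kcal/mol barrier in electronic energy above the minimum at the reactant end of the path at B3LYP-D3(BJ)/def2-SVP in the gas phase. A single point on the same geometry comes out as a 29.5 kcal/mol barrier in electronic energy above the minimum at the reactant end of the path at ωB97M-V/def2-TZVP//B3LYP-D3(BJ)/def2-SVP in the gas phase.

B: Now the same two bonds just past the top.

A: There the computed picture is this molecule: 50% into the stretch of the path in which the bonds change, the electronic energy at B3LYP-D3(BJ)/def2-SVP in the gas phase stands at 23.4 kcal/mol above the minimum at the reactant end of the path; C5-C4 is 2.28 Å long (bond order 0.35), O6-C1 is 1.90 Å long (0.40).

B: What of the halfway marks of the two bonds?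

A: O6-C1 is half changed at 45% of the stretch of the path in which the bonds change, and C5-C4 is half changed at 60% of that stretch.

B: Then the verdicts. The sequence to begin with.

A: The blind forecast that O6-C1 would change before C5-C4 along the path has the numbers leaning in its favour: they put O6-C1 ahead, though not by enough on every measure for a firm call.

B: The number of stages?

A: On that count, the forecast that the path would run in one stage holds: the path runs in one stage.

B: Position?

A: As to where the top lies, the forecast that the transition state would be central does not hold: judged by how far the bond changes have come, the transition state is early.

B: And the height.

A: The blind forecast of 29.0 kcal/mol for the barrier in electronic energy above the minimum at the reactant end of the path at B3LYP-D3(BJ)/def2-SVP in the gas phase was 4.9 kcal/mol too high.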